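In `C=[CH2:5].C[N:6](C)[C:4]#N>>C[NH:6]C.C=[CH:5][C:4]#N`, two methyl groups sit on N6, a terminal nitrogen sits on C4 by a triple bond, and a methylene end sits next to C5 through a double bond. A carbon-carbon bond forms, a hydrogen-nitrogen bond forms, a carbon-hydrogen bond breaks and a carbon-nitrogen bond breaks: this step and the other members of its class, steps that start from two molecules, taken from a public data set and computed anew, share this pattern of bonds. Of a structure only the changing bonds, and which of them have an atom in common, decide on membership; 10 non-hydrogen atoms is the largest member's size. One reactant is ethene: C5 is one of its two doubly bonded carbons and carries H5 and a second hydrogen. The other is dimethylcyanamide, a cyano group bound through its carbon C4 to the amine nitrogen N6. Neither molecule carries a formal charge, and neither contains a ring as drawn. On the ethene side C5-H5 breaks, and on the cyanamide side N6-C4 breaks. Each new bond joins an atom of one broken bond to an atom of the other: C4-C5 forms between the cyano carbon and the vinylic carbon, and N6-H5 forms between the nitrogen and the hydrogen taken from ethene. At the saddle point C5, H5, N6 and C4 make up a ring of four atoms. The products are dimethylamine, where N6 now bears the former H5 beside its two methyl groups, and acrylonitrile, where C5 now bears the cyano group beside one hydrogen and the methylene end. The geometries come from B3LYP-D3(BJ)/def2-SVP; the barriers, electronic energies in the gas phase, count from the separated molecules. The barrier of this step: 78.0 kcal/mol at B3LYP/def2-SVP; 73.0 kcal/mol at B3LYP-D3(BJ)/def2-SVP; the move, -5.0 kcal/mol. Eight of ten of the 130 steps of its class computed alike show a move between -7.7 kcal/mol and -4.8 kcal/mol, with a median of -6.1 kcal/mol: this step lies inside that span. The barrier at B3LYP-D3(BJ)/def2-SVP of a next step computed alike is estimated by its barrier at B3LYP/def2-SVP with the class's median added, give or take 1.6 kcal/mol: it held in eight of ten or more of these steps. With nothing added this step's barriers at B3LYP/def2-SVP and at B3LYP-D3(BJ)/def2-SVP lie 5.0 kcal/mol apart; once the median is added the distance is 1.1 kcal/mol (the sum: 71.9 kcal/mol): within the allowance. This step belongs to the 130 steps counted.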